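`C[Se@:5](=[O:1])[CH2:7][CH:4]1CCCC1`

The bonds change within a ring of five atoms: O1, Se5, C7, C4 and H4. In the reactant `C[Se@:5](=[O:1])[CH2:7][CH:4]1CCCC1` the selenium atom Se5 carries a methyl group, the oxygen O1 and the methylene carbon C7. C7 is attached to C4, a carbon of a cyclopentane ring, and C4 bears the hydrogen H4. The products are `C[Se:5][OH:1]` and `C1CC[C:4](=[CH2:7])C1`. Reading one side against the other, H4-O1 forms, H4-C4 breaks and C7-Se5 breaks. The C4-C7 bond rises to a double bond, and the Se5-O1 bond drops to a single bond. The alkene that leaves keeps the cyclopentane ring and holds its new double bond outside that ring. Three questions are open. How is the hydrogen shared between carbon and oxygen at the saddle point? How long has the bond from carbon to selenium become there? How high is the barrier?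

The geometry comes next. The optimised saddle point shows lengths of 1.32 Å for H4-O1 and 1.29 Å for H4-C4 and 2.48 Å for C7-Se5 at the transition state. For reference, the path starts with H4-C4 measuring 1.10 Å at the reactant end of the path and C7-Se5 measuring 2.01 Å, and it ends with H4-O1 measuring 0.98 Å at the product end of the path.

How much bonding remains at these distances? For what comes next, the charges are IAO charges and the bond orders are of Wiberg's kind, in the IAO basis, at B3LYP-D3(BJ)/def2-SVP. The hydrogen is held by an H4-C4 bond order of 0.50 at the transition state and an H4-O1 bond order of 0.38. As for the hydrogen transfer itself, along the path H4-C4 and H4-O1 change together. For the bond to selenium, the bond order of H4-C4 at the transition state, 0.50, and that of C7-Se5, 0.47, are about the same. Over the whole set, the three forming and breaking bonds have made 45% of their change in bond order on average at the transition state, and this is a central transition state.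

Does charge move within the selenium-oxygen unit while the hydrogen crosses? Selenium goes from a charge of 1.07 e on Se5 at the reactant end of the path to a charge of 0.72 e on Se5 at the transition state. Oxygen goes from a charge of -0.88 e on O1 at the reactant end of the path to a charge of -0.72 e on O1 at the transition state.

The energies remain; the level is ωB97X-D/def2-TZVP//B3LYP-D3(BJ)/def2-SVP in the gas phase and the energies are given in electronic energy, unless something else is named; a barrier is counted from the minimum at the reactant end of the path. The calculation places the saddle point at a barrier of 27.4 kcal/mol in electronic energy above the minimum at the reactant end of the path at ωB97X-D/def2-TZVP//B3LYP-D3(BJ)/def2-SVP in the gas phase. Where does the step end? The two products lie at a reaction energy of -4.5 kcal/mol in electronic energy between the minima at the two ends of the path at ωB97X-D/def2-TZVP//B3LYP-D3(BJ)/def2-SVP in the gas phase.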